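Groups at the reacting atoms first, as drawn in `C/N=[CH:8]\[NH:4]/[C:5](N)=[N:2]/O>>[H]/[N:4]=[C:5](\N)[N:2](O)/[CH:8]=N\C`: a hydroxy group on N2, an amino group on C5, one hydrogen on N4, and on C8 one hydrogen plus a double bond to a nitrogen that carries a methyl group. A class here gathers steps in which the same bonds change; in this step a carbon-nitrogen bond forms, a carbon-nitrogen bond breaks, a carbon-nitrogen single bond becomes a double bond and a carbon-nitrogen double bond becomes a single bond; its fellow members are steps that start from one molecule, from a public data set, recomputed here. For the class it counts which bonds change and which of them share an atom, nothing else in the molecule; no member has more than 9 non-hydrogen atoms.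

The reactant is one open chain, read from end to end as methyl group, nitrogen, C8, N4, C5, N2, hydroxy oxygen. N4 links C8 to C5, and the route from C8 to N2 runs through N4 and C5, with no direct bond between those two ends. In this step the new bond C8-N2 forms and N4-C8 breaks. N4-C5 rises to a double bond and C5-N2 drops to a single bond. At the saddle point the reacting atoms C8, N4, C5 and N2 form a ring of four atoms. New in the product, `[H]/[N:4]=[C:5](\N)[N:2](O)/[CH:8]=N\C`: N2 now bears three neighbours, the hydroxy oxygen, C5 and C8, and N4 is a terminal nitrogen with its one hydrogen.

In this class one molecule passes through the saddle point; its barriers here are measured from the minimum at the reactant end of the path, at B3LYP-D3(BJ)/def2-SVP, gas phase, on that level's own geometries and harmonic frequencies. No vibration is ever at rest; what all of them keep at absolute zero is the zero-point energy, and its change enters the barrier. The electronic barrier of this step, 46.6 kcal/mol, becomes 44.4 kcal/mol with zero-point energy: the correction amounts to -2.2 kcal/mol. Four in five of 76 counted steps of the class show a correction from -3.1 kcal/mol to -1.5 kcal/mol, median -2.2 kcal/mol; this step's correction lies inside that range. To estimate a further step of this class, take 2.2 kcal/mol off its electronic barrier and expect to be within 0.9 kcal/mol, as for at least four in five counted steps. On this step the rule predicts 44.4 kcal/mol, the calculation finds 44.4 kcal/mol, 0.0 kcal/mol away, inside the margin.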